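Start where the first thought started, with the structures, and keep them in front of you: `C=[C:4]([C:2](C)=O)/[C:5](C)=[C:1](\C)O>>C=[C:4]=[C:5](C)[C@@:1](C)(O)[C:2](C)=O`. The forecaster thought of an intramolecular shift of an acyl group across three carbons. Read the drawing with me. In the reactant the carbonyl carbon C2 carries a methyl group and its oxygen, and it is bonded to C4. C4 is double-bonded to a methylene end and singly bonded to C5. C5 bears a methyl group and a double bond to C1, and C1 bears a methyl group and a hydroxyl group. What changes? C1-C2 forms and C2-C4 breaks, C5-C4 rises to a double bond, and C1-C5 drops to a single bond. C4 becomes the central carbon of an allene, and C1 becomes a saturated stereocentre bearing methyl, hydroxyl and acetyl. At the transition state the reacting atoms C1, C2, C4 and C5 form a ring of four atoms.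

How would somebody with only this drawing judge the step? The forecaster reasoned, mistakenly, that the lone pair of the enol oxygen would send C1 toward the carbonyl carbon C2; that lone pair makes C5 the nucleophilic carbon, not C1. It thought that the migrating carbon would pass from C4 to C1 in a single event. The forecaster judged that a carbon shift through a four-membered array would carry an intrinsic cost. From its mistaken view of C1, it reasoned that the enol oxygen would pay back part of that cost. The forecaster expected the step to be somewhat uphill because the product would trade a conjugated array for an isolated allene and a hydroxy ketone. The forecaster concluded that the transition state would be central. It expected the forming C1-C2 to be a little shorter than the breaking C2-C4, with both stretched. The barrier should then be the intrinsic cost less the supposed help from the oxygen.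

Now turn to the calculation. What marks the saddle point? The optimised structure has a single imaginary frequency of 1003i cm-1. Of the stretching of the two forming and breaking bonds in the imaginary mode, C1-C2 makes up 41%.

Take the forming bond. The product end gives you the yardstick, a C1-C2 distance of 1.55 Å at the product end of the path. The saddle point then shows a C1-C2 distance of 1.80 Å at the transition state. The forecast of 2.15 Å for C1-C2 was 0.35 Å too long.

Now the breaking bond, which you read from the other end of the path. The reactant has a C2-C4 distance of 1.52 Å at the reactant end of the path, and the saddle point has a C2-C4 distance of 1.79 Å at the transition state. The forecast of 2.25 Å for C2-C4 was 0.46 Å too long. Set the two side by side: C1-C2 at the transition state, 1.80 Å, and C2-C4, 1.79 Å, are about the same.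

How far has each bond come? The charges are IAO charges and the bond orders are of Wiberg's kind, in the IAO basis, at B3LYP-D3(BJ)/def2-SVP. At the saddle point you read a C1-C2 bond order of 0.59 at the transition state and a C2-C4 bond order of 0.58. The remaining two bonds of the ring stand at a C5-C4 bond order of 1.31 and a C1-C5 bond order of 1.11. Put as progress, C1-C2 has made 65% of its change in bond order, and C2-C4 has made 41% of its change in bond order. At the transition state, C2-C4 is less advanced than C1-C2. The two forming and breaking bonds have made 53% of their change in bond order on average at the transition state, with a synchronicity of 0.78 at the transition state. And the look of the saddle point? The blind forecast that the transition state would be central holds: this is a central transition state.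

Now the energies. Unless something else is named, an energy here is an electronic energy at ωB97M-V/def2-TZVP on geometries from B3LYP-D3(BJ)/def2-SVP in the gas phase, and a barrier is counted from the minimum at the reactant end of the path. Begin with the balance of the step: the calculation arrives at a reaction energy of 15.2 kcal/mol in electronic energy between the minima at the two ends of the path at ωB97M-V/def2-TZVP//B3LYP-D3(BJ)/def2-SVP in the gas phase. And how high is the pass? The climb comes out as a 77.5 kcal/mol barrier in electronic energy above the minimum at the reactant end of the path at ωB97M-V/def2-TZVP//B3LYP-D3(BJ)/def2-SVP in the gas phase. The blind forecast of 38.0 kcal/mol for the barrier in electronic energy above the minimum at the reactant end of the path at ωB97M-V/def2-TZVP//B3LYP-D3(BJ)/def2-SVP in the gas phase was 39.5 kcal/mol too low.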